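For the reaction `C[C:9](=[O:8])[CH:5]=[C:2]=[O:4].C[C:1](c1cccc(C(F)(F)F)c1)=[O:7]>>C[C:9]1=[CH:5][C:2](=[O:4])[O:7][C@:1](C)(c2cccc(C(F)(F)F)c2)[O:8]1`, which bonds change, and how high is the barrier of this step?

Two bonds have to be made, O8-C1 and C2-O7, and no atom leaves either partner, so nothing is broken outright. All the other changes are changes of bond order along the atoms that these two new bonds link.

One partner is a ketene with an acetyl group on C5: C9 carries a methyl group and the carbonyl oxygen O8, C5 carries one hydrogen, and C2 is the central ketene carbon with O4 on it. The other partner is a ketone: C1 carries a methyl group, the carbonyl oxygen O7 and a phenyl ring with a trifluoromethyl group in the meta position.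

Read along the ketene, the chain O8, C9, C5, C2 has two ends, and formally these add across the carbonyl group of the ketone. O8 is the end that bonds to C1, and C2 is the end that bonds to O7.

Now the bond orders as drawn. O8-C9 drops to a single bond, C1-O7 drops to a single bond, and C5-C2 drops to a single bond. C9-C5 rises to a double bond, so the carbon-carbon double bond of the ketene shifts by one position along the chain. O4 stays on C2 as a carbonyl oxygen, and C2 ends as the carbonyl carbon of an ester group. C1 ends with four different groups: the methyl group, the aryl ring, O7 and O8.

The product as drawn holds a six-membered ring. Going round it, one meets C1, O7, C2, C5, C9 and O8. The whole change is one step, and what is left to ask is how high its saddle point lies.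

Each number in a solvent rests on single points at the gas-phase geometries, in electronic energy at B3LYP-D3(BJ)/def2-SVP, and is set against the gas phase; the barrier is counted from the complex of the two partners; up to 0.5 kcal/mol counts as about the same. For this step the calculation finds a barrier of 9.1 kcal/mol in the gas phase. This saddle point joins O8 to C1 and C2 to O7 in the same step. The conductor-like model raises the barrier by 1.8 kcal/mol in acetonitrile and raises it by 0.9 kcal/mol in toluene. The trifluoromethyl group stands on the aryl ring, outside the atoms whose bonds change. SMD raises the barrier by 1.3 kcal/mol in acetonitrile and raises it by 0.3 kcal/mol in toluene: the second counts as about the same as in the gas phase. C5 keeps its one hydrogen throughout the step. Between the conductor-like model and SMD the barrier differs most for toluene: by 0.6 kcal/mol, SMD's being the lower. The charges are IAO charges.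

The labelled atoms are C1, the ketone carbon, and O7, its oxygen; C9 and O8, the carbonyl carbon and oxygen of the acetyl group; C5, the ketene carbon bearing hydrogen; and C2, the central ketene carbon; at them O8-C1 and C2-O7 form, C9-C5 rises to a double bond, and O8-C9, C5-C2 and C1-O7 each drop to a single bond. At the transition state the labelled atoms bear about as much charge, signs aside, as at the reactant end of the path. Take 100 steps computed alike whose labelled atoms bear about as much charge, signs aside, at the transition state: acetonitrile in the conductor-like model lowers the barrier in 47 of them, leaves it about the same in 35 and raises it in 18; this step is among the 18 with the higher barrier; in SMD acetonitrile raises this step's barrier.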